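A: In `COC(=O)[C@H]1[C@H](C(C)=O)[C@@:5]2(C)[N:4]=[CH:2][C@@H:7]1[N:8]=[N:1]2>>COC(=O)[C@H]1[C@H](C(C)=O)[C:5](C)=[N:4][CH:2]=[CH:7]1.[N:8]#[N:1]`, which bonds have to change, and how high is the barrier for this step?

B: Two bonds have to break, C5-N1 and N8-C7, and every other change happens between atoms that are already bonded. Look at what those two bonds tie together. The reactant `COC(=O)[C@@H]1[C@@H:7]2[CH:2]=[N:4][C@@:5](C)([N:1]=[N:8]2)[C@H]1C(C)=O` is a bicycle with the bridgeheads C5 and C7, and three bridges of two atoms each run between them. One bridge is N1 and N8, joined by a double bond. Another is N4 and C2, also joined by a double bond. The third is a pair of saturated carbons, the one next to C7 carrying the ester group and the one next to C5 carrying the acetyl group. C5 also carries a methyl group, and C7 and C2 each carry a hydrogen.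

Cut C5-N1 and N8-C7, and the bridge of N1 and N8 comes away as a free molecule, `[N:8]#[N:1]`. N1-N8 rises to a triple bond. Each bridgehead has now lost a neighbour, and each takes up a double bond in the ring that remains. C5-N4 rises to a double bond, C7-C2 rises to a double bond, and C2-N4 drops to a single bond.

Now walk round C5, N4, C2, C7, N8 and N1. These six atoms make up one six-membered ring of the bicycle, and each of its six bonds is among those we have just named. The saturated bridge stays as drawn, with its ester and acetyl groups, and it becomes part of the six-membered ring of `COC(=O)[C@@H]1[CH:7]=[CH:2][N:4]=[C:5](C)[C@H]1C(C)=O`, whose other four atoms are C5, N4, C2 and C7. In that ring, C2-N4 is the single bond between the double bonds C5-N4 and C7-C2. What remains to ask is how high the saddle point between these structures lies.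

Each number in a solvent rests on single points at the gas-phase geometries, in electronic energy at B3LYP-D3(BJ)/def2-SVP, and is set against the gas phase; the barrier is counted from the minimum at the reactant end of the path; up to 0.5 kcal/mol counts as about the same. The calculation finds a barrier of 6.5 kcal/mol in the gas phase. The conductor-like model raises the barrier by 1.8 kcal/mol in acetonitrile and raises it by 1.0 kcal/mol in toluene. SMD raises the barrier by 2.2 kcal/mol in acetonitrile and raises it by 1.0 kcal/mol in toluene. The conductor-like model and SMD lie within 0.5 kcal/mol of each other in the barrier, for each solvent. The charges are IAO charges. The labelled atoms are, as drawn, the bridgeheads C5 and C7, the nitrogens N1 and N8 of one bridge and the atoms N4 and C2 of another, and at them C5-N1 and N8-C7 break, C5-N4 and C7-C2 rise to double bonds, N1-N8 rises to a triple bond and C2-N4 drops to a single bond. At the transition state the labelled atoms bear about as much charge, signs aside, as at the reactant end of the path. In every 100 steps computed alike whose labelled atoms bear about as much charge, signs aside, at the transition state, acetonitrile in the conductor-like model lowers the barrier in 47, raises it in 18 and leaves it about the same in 35: this step belongs to the 18 with the higher barrier; in SMD acetonitrile raises this step's barrier.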